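Which bonds change when a three-atom chain of two nitrogens and an oxygen adds across an alkene that bears an ester group, and how high is the barrier of that step?

In `CC[C:8](C(=O)OC)=[CH2:3]` the double bond joins C8 to C3. C8 carries an ethyl group and a methyl ester group and has no hydrogen of its own, while C3 is a methylene end with two hydrogens and no substituent. The carbonyl carbon of the ester is bonded directly to C8, and the carbon-carbon double bond and the carbonyl group are conjugated as drawn. The other reactant, `[N-:4]=[N+:5]=[O:6]`, is an unbranched chain: N4 stands at one end with a formal negative charge, N5 stands in the centre with a formal positive charge and a double bond to each neighbour, and O6 stands at the other end.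

The product as drawn is `CC[C@@:8]1(C(=O)OC)[N:4]=[N:5][O:6][CH2:3]1`. Reading round its ring gives C8, N4, N5, O6, C3 and back to C8, which makes five ring atoms. The oxygen end of the chain has bonded to the methylene end of the alkene, and the nitrogen end has bonded to the carbon with the two groups. No atom leaves, and the drawn product has no formal charges. C8 now bears the ethyl group, the ester group, N4 and C3, and it is a stereocentre drawn with one configuration. At the saddle point the reacting atoms form a ring of five atoms, and the ester carbonyl group is s-cis to the reacting C3-C8 double bond.

Energies are electronic, at B3LYP-D3(BJ)/def2-SVP; the barrier is counted from the complex of the two partners; each number in a solvent rests on single points at the gas-phase geometries and is set against the gas phase; 0.5 kcal/mol or less counts as about the same. The calculation gives this step a barrier of 27.7 kcal/mol in the gas phase. In acetonitrile the conductor-like model lowers the barrier by 0.6 kcal/mol and SMD lowers it by 1.5 kcal/mol. The ethyl group stays on C8 through the step. In toluene the conductor-like model lowers the barrier by 0.3 kcal/mol and SMD lowers it by 0.8 kcal/mol: the first counts as about the same as in the gas phase. In the conductor-like model the barrier comes out about the same in acetonitrile and in toluene: 0.3 kcal/mol apart. The ester group on C8 stands outside the new ring in the product. Charges are IAO charges. The labelled atoms are N4, N5 and O6 of the three-atom chain and the alkene carbons C3 and C8: at them O6-C3 forms, N4-C8 forms, O6-N5 drops to a single bond, C3-C8 drops to a single bond, and N4-N5 is drawn double on both sides. Signs aside, the labelled atoms bear 0.31 e less charge at the transition state than at the reactant end of the path. Of every 100 steps computed alike whose labelled atoms bear over 0.10 e less charge, signs aside, at the transition state, acetonitrile in the conductor-like model lowers the barrier in 31, leaves it about the same in 38 and raises it in 31: this step is one of the 31 with the lower barrier; in SMD acetonitrile lowers this step's barrier.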